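`C/[CH:9]=[CH:5]/[CH:4]=[CH:3]/Cl.FC[CH:1]=[O:6]`

Good morning, everyone. Take the ring of atoms in which the bonds change: at the saddle point of this step, six reacting atoms form it, C3, C4, C5, C9, O6 and C1, and its shape is endo. Here is the reaction as drawn: `C/[CH:9]=[CH:5]/[CH:4]=[CH:3]/Cl.FC[CH:1]=[O:6]>>C[C@H:9]1[CH:5]=[CH:4][C@@H:3](Cl)[C@@H:1](CF)[O:6]1`.

What can you read off these structures? The chain on the left carries a chlorine on C3 and a methyl group on C9, and the small molecule on the right brings C1, with its fluoromethyl group, and O6. Which bonds must form? There are two: C3-C1 and C9-O6. What happens to the rest of the ring? C4-C5 rises to a double bond, while C3-C4, C5-C9 and C1-O6 each drop to a single bond.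

The step drawn here, read from left to right, is a hetero-Diels-Alder reaction of a diene with a heterodienophile.

Now to the calculation. The saddle point and the minima on both sides were optimised at B3LYP-D3(BJ)/def2-SVP, and each other level you meet today is a single point on those geometries. How high is the barrier at the geometry's own level? And what do the other two levels give? The level is B3LYP-D3(BJ)/def2-SVP in the gas phase, the energies are given in electronic energy and a barrier is counted from the separated molecules, unless something else is named.

The step has a barrier that comes to 15.9 kcal/mol above the separated molecules, in electronic energy at B3LYP-D3(BJ)/def2-SVP in the gas phase. Keep the basis set of that level and turn to the next name. There the step has a barrier that comes to 24.6 kcal/mol above the separated molecules, in electronic energy at B3LYP/def2-SVP//B3LYP-D3(BJ)/def2-SVP in the gas phase. Now take the third name, with its own functional and its own basis set. This single point assigns the step a barrier that comes to 17.8 kcal/mol above the separated molecules, in electronic energy at PBE0-D3(BJ)/def2-TZVP//B3LYP-D3(BJ)/def2-SVP in the gas phase.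

What about the two ends of the path? Take the levels in the same order. The geometry's own level gives a reaction energy of -30.3 kcal/mol between the separate, relaxed molecules of the two sides, in electronic energy at B3LYP-D3(BJ)/def2-SVP in the gas phase. The second name gives a reaction energy of -22.6 kcal/mol between the separate, relaxed molecules of the two sides, in electronic energy at B3LYP/def2-SVP//B3LYP-D3(BJ)/def2-SVP in the gas phase. The third name gives a reaction energy of -31.4 kcal/mol between the separate, relaxed molecules of the two sides, in electronic energy at PBE0-D3(BJ)/def2-TZVP//B3LYP-D3(BJ)/def2-SVP in the gas phase.

Back to the barrier, and now you set each single point against the geometry's own level. What is the shift for the level that shares the basis set? From B3LYP-D3(BJ)/def2-SVP to B3LYP/def2-SVP//B3LYP-D3(BJ)/def2-SVP the barrier, counted from the separated molecules, rises by 8.7 kcal/mol; both barriers are in electronic energy in the gas phase. And what is the shift for the third name? From B3LYP-D3(BJ)/def2-SVP to PBE0-D3(BJ)/def2-TZVP//B3LYP-D3(BJ)/def2-SVP the barrier, counted from the separated molecules, rises by 1.9 kcal/mol; both barriers are in electronic energy in the gas phase.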